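How far along its path does the saddle point of this step lie, and where does that stand among steps of its kind?

Start with the bonds that have to be made and broken in the step as drawn, `CN=[C:1]=[N:6]C.COc1ccc([C:8](=[O:2])[OH:4])cc1>>C/N=[C:1](/[NH:6]C)[O:2][C:8](c1ccc(OC)cc1)=[O:4]`: N6-H4 and C1-O2 must form, and O4-H4 must break.

As drawn, from left to right, this step is an addition of a carboxylic acid to a carbodiimide over a ring of six, giving the O-acylisourea.

Take the two molecules in turn. The carbodiimide, `CN=[C:1]=[N:6]C`, is a chain of nitrogen, carbon and nitrogen joined by two double bonds, with C1 in the middle and N6 at one end. Each nitrogen bears a methyl group, so N6 has one methyl group on it and the unlabelled nitrogen at the far end of the chain has the other. C1 itself bears no hydrogen and no carbon group: its two neighbours are the two nitrogens.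

The acid, `COc1ccc([C:8](=[O:2])[OH:4])cc1`, has its carboxyl carbon C8 attached directly to a benzene ring, and a methoxy group stands on that ring para to C8. C8 has a double bond to O2 and a single bond to O4, and O4 bears H4.

Now read the changes from these structures. H4 leaves O4 and ends on N6, which then bears both the former H4 and its methyl group. O2, the oxygen drawn double to C8 in the acid, is the oxygen that ends on C1. N6-C1 drops to a single bond, while C1 keeps its double bond to the unlabelled nitrogen. In the product, then, C1 has three neighbours: O2, N6 and that nitrogen.

At the acid end, O2-C8 drops to a single bond and C8-O4 rises to a double bond. The two oxygens have thus traded roles: O2 is the doubly bonded oxygen of the acid, and O4 is the doubly bonded oxygen of the product. The atoms in play are H4, O4, C8, O2, C1 and N6. The benzene ring, the methoxy group and the two methyl groups keep all their drawn bonds, and every atom on both sides is drawn without a formal charge.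

Counted from the complex of the two partners, the energies are electronic, at B3LYP-D3(BJ)/def2-SVP in the gas phase; how far a bond has come is measured by the share made of its change in Wiberg bond order from end to end of the path. 15.0 kcal/mol is the barrier, -7.2 kcal/mol the reaction energy. At the saddle point N6-H4 measures 1.16 Å (bond order 0.55), C1-O2 measures 2.09 Å (bond order 0.23) and O4-H4 measures 1.34 Å (bond order 0.31). 48%: so far, on the mean, the three forming and breaking bonds have come at the saddle point; over 47 steps of the class, computed alike, the median is 48%, and the middle eight tenths run from 43% to 51%: this step lies inside that span. Halved at the median of their reaction energies, -5.9 kcal/mol, these steps show a median of 47% at the saddle points of the more downhill half and of 50% in the other half: in this class the bonds have come less far at the saddle points of the more downhill steps; this step is of the more downhill half. Beside two other classes computed alike, from the most downhill on, each with its median reaction energy and the median of how far the bonds have come at its saddle points: a 1,3-dipolar cycloaddition of a nitrile sulfide to an alkyne, 395 steps: -75.2 kcal/mol, 18%; a [3,3]-sigmatropic rearrangement of an allylic imidate to an amide (the Overman type), 221 steps: -20.4 kcal/mol, 44%; this step's class, 47 steps: -5.9 kcal/mol, 48%. A next step of this step's class has 5 points to allow for around the class's median: eight of ten or more of its steps keep within that; less far the more downhill that next step is.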